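Which bonds change in the step `CC(=O)[N-:4][N+:9](C)=[CH2:6].N#CC[CH:1]=[CH2:7]>>CC(=O)[N:4]1[N:9](C)[CH2:6][C@@H:1](CC#N)[CH2:7]1`, and how high is its barrier?

Two bonds have to be made: C6-C1 forms and N4-C7 forms. No bond is broken outright: C6-N9 drops to a single bond and C1-C7 drops to a single bond. All four changes belong to the same step.

The left-hand molecule is an azomethine imine, and it offers a chain of three atoms. N4 carries the acetyl group and the formal negative charge, N9 carries a methyl group and the formal positive charge, and C6 is a methylene end, joined to N9 by the double bond as drawn. The two termini of this chain are N4 and C6, and each of them is open to a new bond.

The right-hand molecule is a terminal alkene with a double bond between C1 and C7. C7 is its methylene end, and C1 carries the cyanomethyl group, whose cyano group stays as drawn on both sides of the arrow.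

The labels fix the pairing of the ends: the methylene end C6 meets the substituted carbon C1, and the nitrogen end N4 meets the methylene end C7. Three atoms of one molecule and two of the other thus close a ring.

The product as drawn is a pyrazolidine, a saturated five-membered ring that runs N4, N9, C6, C1, C7 and back to N4. N4 keeps the acetyl group, N9 keeps the methyl group, and C1 keeps the cyanomethyl group and is now a stereocentre. Both nitrogens are neutral as drawn, and the two double bonds of the reactants that took part are gone.

The transition state of this step has the exo shape.

Energies are electronic, at B3LYP-D3(BJ)/def2-SVP; the barrier is counted from the complex of the two partners; each number in a solvent rests on single points at the gas-phase geometries and is set against the gas phase; 0.5 kcal/mol or less counts as about the same. For this exo transition state, the calculation gives a barrier of 11.3 kcal/mol in the gas phase. For acetonitrile, the conductor-like model lowers the barrier by 0.2 kcal/mol; SMD lowers it by 0.4 kcal/mol: both count as about the same as in the gas phase. For toluene, the conductor-like model leaves the barrier unchanged to the tenth of a kcal/mol; SMD lowers it by 0.2 kcal/mol: both count as about the same as in the gas phase. In the conductor-like model the barrier comes out about the same in acetonitrile and in toluene: 0.2 kcal/mol apart. The charges are IAO charges.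

The labelled atoms are N4, N9, C6, C1 and C7 as drawn, and at them C6-C1 forms, N4-C7 forms, C6-N9 drops to a single bond and C1-C7 drops to a single bond.

At the transition state the labelled atoms bear 0.16 e less charge, signs aside, than at the reactant end of the path. Take 100 steps computed alike whose labelled atoms bear over 0.10 e less charge, signs aside, at the transition state: acetonitrile in the conductor-like model lowers the barrier in 31 of them, leaves it about the same in 36 and raises it in 33; this step is among the 36 with about the same barrier; in SMD acetonitrile leaves this step's barrier about the same.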